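What the forecaster had to go on: the two structures, the bonds that change, the level, the medium and what was asked, and no number from the calculation at all. The step as drawn is `COC(=O)[N:4]=[N+:1]=[N-:3].Fc1ccccc1[C:6]#[CH:5]>>COC(=O)[n:4]1[n:1][n:3][c:6](-c2ccccc2F)[cH:5]1`.

The step drawn here, read from left to right, is a 1,3-dipolar cycloaddition of an azide to an alkyne.

Partner A is `COC(=O)[N:4]=[N+:1]=[N-:3]`, which bears N1, N3 and N4, and partner B is `[CH:5]#[C:6]c1ccccc1F`, which bears C5 and C6.

Reading the drawing first. N1 sits in the middle of the azide chain, between N4 and N3. The ester group stands on N4. C5 and C6 are the two alkyne carbons; C5 carries the terminal hydrogen and C6 carries the fluorophenyl ring. Two bonds form, N4-C5 and N3-C6. The product holds a five-membered ring of three nitrogens and two carbons, and the ester group and the aryl ring both stay on as substituents of that ring.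

Now the forecaster's line of thought, from those structures alone. The forecaster reasoned that the ester group would pull electron density out of the azide. It reasoned, mistakenly, that this would make N4 the more electrophilic end, which in an azide is the terminal nitrogen, here N3. The forecaster argued that C5 would be the electron-rich end of the alkyne and would push density toward N4. Any positive character building at C6 should spread into the fluorophenyl ring. From that the forecaster concluded that N4-C5 should be clearly shorter than N3-C6 at the transition state. Both bonds were expected to be still long at that point. The forecaster expected an early transition state because closing the ring should be strongly exothermic. The forecaster reasoned that the free-energy barrier should stand clearly above the electronic one because bringing two molecules together at room temperature would cost entropy.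

Next, the optimised structure itself. It is a genuine saddle point, with a single imaginary frequency of 377i cm-1. The path runs in one stage.

Start with the contact at the ester end of the azide. The optimised structure has N4-C5 measuring 2.11 Å at the transition state. The forecast of 2.12 Å for N4-C5 was 0.01 Å too long, which counts as a hit.

Then the contact at the aryl end. Here the geometry shows N3-C6 measuring 2.26 Å. The forecast of 2.30 Å for N3-C6 was 0.04 Å too long, which counts as a hit.

Side by side, N3-C6 at the transition state, 2.26 Å, is longer than N4-C5, 2.11 Å. For scale, the path ends with N4-C5 measuring 1.37 Å at the product end of the path and N3-C6 measuring 1.38 Å.

Lengths alone leave open how much bonding is there, so the electronic structure comes next. The charges are IAO charges and the bond orders are of Wiberg's kind, in the IAO basis, at B3LYP-D3(BJ)/def2-SVP. The two new contacts carry N4-C5 with a bond order of 0.30 at the transition state and N3-C6 with a bond order of 0.27. Elsewhere in the reacting core the calculation has N1-N3 with a bond order of 2.20 and C5-C6 with a bond order of 2.48. N4-C5 has made 25% of its change in bond order, and N3-C6 has made 21% of its change in bond order. The two forming bonds have made 23% of their change in bond order on average, with a synchronicity of 0.92 at the transition state. Along the path N4-C5 and N3-C6 change together, and N4-C5 and N3-C6 are about equally far along at the transition state. The motion over the saddle point is worth a note of its own: of the stretching of the two forming bonds in the imaginary mode, N3-C6 makes up 65%. The blind forecast that the transition state would be early holds: this is an early transition state.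

Charge flow between the molecules is the other thing to write down. Partner A has taken up 0.03 e of charge at the transition state, and partner B has given up 0.03 e of charge at the transition state.

The energies come last, and they need their convention spelled out. What follows is free energy (low modes after Grimme, 1 atm) at ωB97M-V/def2-TZVP on geometries from B3LYP-D3(BJ)/def2-SVP in the gas phase, with each barrier counted from the separated molecules, wherever nothing else is named. Getting the azide into shape takes 20.1 kcal/mol of electronic energy to distort partner A into its transition-state shape at B3LYP-D3(BJ)/def2-SVP in the gas phase. The alkyne has its own price, 7.6 kcal/mol of electronic energy to distort partner B into its transition-state shape at B3LYP-D3(BJ)/def2-SVP in the gas phase. Against these stands an electronic interaction energy of -12.6 kcal/mol between the two distorted partners at the transition state at B3LYP-D3(BJ)/def2-SVP in the gas phase.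

Across the whole step the calculation has a reaction energy of -50.4 kcal/mol between the separate, relaxed molecules of the two sides, in free energy (low modes after Grimme, 1 atm) at ωB97M-V/def2-TZVP//B3LYP-D3(BJ)/def2-SVP in the gas phase.

On the way there lies the climb. In electronic terms it comes to a 15.2 kcal/mol barrier above the separated molecules, in electronic energy at B3LYP-D3(BJ)/def2-SVP in the gas phase. In free energy the step has a 35.6 kcal/mol barrier above the separated molecules, in free energy (low modes after Grimme, 1 atm) at ωB97M-V/def2-TZVP//B3LYP-D3(BJ)/def2-SVP in the gas phase. The blind forecast of 28.0 kcal/mol for the barrier in free energy (low modes after Grimme, 1 atm) above the separated molecules at ωB97M-V/def2-TZVP//B3LYP-D3(BJ)/def2-SVP in the gas phase was 7.6 kcal/mol too low.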